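Two bonds have to be made in `C[C:6]#[N+:7][S-:3].C[C:4](c1cccs1)=[O:1]>>C[C:6]1=[N:7][S:3][C@:4](C)(c2cccs2)[O:1]1`: C6-O1 and S3-C4. As drawn, C6-N7 goes from a triple bond to a double bond, and O1-C4 drops to a single bond. The sulfur end of the nitrile sulfide goes to the carbonyl carbon, and the carbonyl oxygen goes to the nitrile carbon. The new ring of the product has five members: carbon, nitrogen, sulfur, carbon and oxygen.

The step drawn here, read from left to right, is a 1,3-dipolar cycloaddition of a nitrile sulfide to a carbonyl group.

How high is the pass from the two separated molecules to this ring? And since one saddle point can be quoted as several numbers, which number is meant, and how far does each choice of energy, level and medium move it?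

A number needs its convention: unless something else is named, barriers are counted from the separated molecules and given in electronic energy, in the gas phase, at ωB97M-V/def2-TZVP//B3LYP-D3(BJ)/def2-SVP. The calculation arrives at a barrier that comes to 8.1 kcal/mol above the separated molecules, in electronic energy at ωB97M-V/def2-TZVP//B3LYP-D3(BJ)/def2-SVP in the gas phase.

What happens when the bare electronic energy gives way to other kinds of energy? Zero-point energy comes first, and the step shows a barrier that comes to 9.0 kcal/mol above the separated molecules, in electronic energy with zero-point energy at ωB97M-V/def2-TZVP//B3LYP-D3(BJ)/def2-SVP in the gas phase.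

Enthalpy is the next kind, and there the step has a barrier that comes to 8.4 kcal/mol above the separated molecules, in enthalpy at ωB97M-V/def2-TZVP//B3LYP-D3(BJ)/def2-SVP in the gas phase.

Free energy follows, in its harmonic form to begin with, and the step comes out with a barrier that comes to 20.6 kcal/mol above the separated molecules, in free energy (harmonic, 1 atm) at ωB97M-V/def2-TZVP//B3LYP-D3(BJ)/def2-SVP in the gas phase.

How are the soft vibrations to be handled? The treatment of low modes after Grimme gives each vibration an entropy between that of a harmonic oscillator and that of a free rotor, nearer the rotor the softer the vibration, while zero-point energy and enthalpy stay harmonic. With that treatment the step has a barrier that comes to 21.5 kcal/mol above the separated molecules, in free energy (low modes after Grimme, 1 atm) at ωB97M-V/def2-TZVP//B3LYP-D3(BJ)/def2-SVP in the gas phase.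

The standard state is the remaining choice among the kinds of energy. The harmonic form then comes to a barrier that comes to 18.7 kcal/mol above the separated molecules, in free energy (harmonic, 1 M) at ωB97M-V/def2-TZVP//B3LYP-D3(BJ)/def2-SVP in the gas phase. The treatment of low modes comes to a barrier that comes to 19.6 kcal/mol above the separated molecules, in free energy (low modes after Grimme, 1 M) at ωB97M-V/def2-TZVP//B3LYP-D3(BJ)/def2-SVP in the gas phase.

Does the barrier stay put when the structures are kept and only the level of theory is exchanged? One set of structures, the saddle point and the minima on both sides as optimised at B3LYP-D3(BJ)/def2-SVP, gives a barrier in electronic energy above the separated molecules in the gas phase of 4.1 kcal/mol at B3LYP-D3(BJ)/def2-SVP, 9.1 kcal/mol at M06-2X/6-311+G(d,p), 3.4 kcal/mol at PBE0-D3(BJ)/def2-SVP, 10.8 kcal/mol at ωB97X-D/6-311+G(d,p) and 8.1 kcal/mol at ωB97M-V/def2-TZVP.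

Two of these can be held against the level of the geometry. With B3LYP-D3(BJ)/def2-SVP as the reference, M06-2X/6-311+G(d,p)//B3LYP-D3(BJ)/def2-SVP gives a barrier, counted from the separated molecules, that is 5.0 kcal/mol higher, in electronic energy in the gas phase. Next, with B3LYP-D3(BJ)/def2-SVP as the reference, ωB97X-D/6-311+G(d,p)//B3LYP-D3(BJ)/def2-SVP gives a barrier, counted from the separated molecules, that is 6.7 kcal/mol higher, in electronic energy in the gas phase.

What does a surrounding continuum do to the pass? Two solvents appear in the calculation. The barrier, counted from the separated molecules, rises by 2.7 kcal/mol on the way from the gas phase into a conductor-like polarizable continuum model of toluene, at B3LYP-D3(BJ)/def2-SVP, in electronic energy. For the other solvent, the barrier, counted from the separated molecules, rises by 5.5 kcal/mol on the way from the gas phase into a conductor-like polarizable continuum model of acetonitrile, at B3LYP-D3(BJ)/def2-SVP, in electronic energy.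

Where does the step lead, once the ring is closed?

The step shows a -14.4 kcal/mol reaction energy between the minima at the two ends of the path, in electronic energy at B3LYP-D3(BJ)/def2-SVP in the gas phase.

The step ends with a -24.3 kcal/mol reaction energy between the minima at the two ends of the path, in electronic energy at ωB97M-V/def2-TZVP//B3LYP-D3(BJ)/def2-SVP in the gas phase.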